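`O=c1o[cH:4][c:5](-c2ccccc2)[cH:3][cH:7]1.FC(F)(F)[C:1]#[CH:6]>>O=C1O[C@@H:4]2[C:5](c3ccccc3)=[CH:3][C@H:7]1[C:1](C(F)(F)F)=[CH:6]2`

`O=c1o[cH:4][c:5](-c2ccccc2)[cH:3][cH:7]1.[CH:1]#[CH:6]>>O=C1O[C@H:4]2[C:5](c3ccccc3)=[CH:3][C@@H:7]1[CH:1]=[CH:6]2`

As drawn, from left to right, either reaction is a Diels-Alder reaction of a 2-pyrone with an alkyne.

The two reactions differ at one position: C1 of the alkyne carries a trifluoromethyl group in the trifluoromethyl member and a hydrogen atom in the hydrogen member. The pyrone is the same in both, a six-membered unsaturated lactone ring with a phenyl substituent. Within that ring, C4 is bonded to the ring oxygen, C7 to the carbonyl carbon, C5 carries the phenyl group, and C3 is bonded to C5 and C7; the drawn double bonds are C5-C4 and C7-C3. The alkyne of the trifluoromethyl member is trifluoropropyne, that of the hydrogen member is acetylene, and in each C6 bears one hydrogen atom. In both members C7-C1 forms, C4-C6 forms, and no bond breaks. C5-C4 and C7-C3 drop to single bonds, C3-C5 rises to a double bond, and C1-C6 is a triple bond in the alkyne and a double bond in the product. The changed group stands directly on C1, an atom that gains a bond. Each product is a bicyclic lactone with C4 and C7 as bridgeheads, joined by three bridges: the ring oxygen with the carbonyl carbon, C5 with C3, and C6 with C1. In the product of the trifluoromethyl member, the group stands on the alkene carbon C1, next to the bridgehead C7.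

Both kinds of energy are computed on one set of geometries, optimised at B3LYP-D3(BJ)/def2-SVP, with the harmonic frequencies from there; the level and the medium stay the same throughout: B3LYP-D3(BJ)/def2-SVP, in the gas phase; which barrier is the lower is said only for gaps over 1.0 kcal/mol; the two barriers have the same kind of zero: the separated molecules; 298.15 K and 1 atm, ideal gas, are the conditions of the free energies; from two separated molecules a barrier in free energy also counts the free motion that is lost when the two move as one at the saddle point, which the electronic energy leaves out. In electronic energy the calculation gives 14.9 kcal/mol for the trifluoromethyl member and 17.6 kcal/mol for the hydrogen member; between the two lies a gap of 2.7 kcal/mol, the trifluoromethyl member being the lower. In free energy one finds a barrier of 27.8 kcal/mol for the trifluoromethyl member and of 29.1 kcal/mol for the hydrogen member; the trifluoromethyl member's is the lower by 1.3 kcal/mol. Between electronic energy and free energy the two barriers move by +12.9 kcal/mol (the trifluoromethyl member) and +11.5 kcal/mol (the hydrogen member); taken as the hydrogen member's barrier less the trifluoromethyl member's, the gap is +2.7 kcal/mol in electronic energy and +1.3 kcal/mol in free energy, a move of 1.4 kcal/mol. Taking the counted pairs of the class together, 533 pairs of 315 reactions, the sizes of the moves have these medians: 13.3 kcal/mol for a barrier, 0.6 kcal/mol for a gap; for eight of ten gaps the move is 1.9 kcal/mol or less; of the 344 pairs whose gap is called in electronic energy, the order in free energy is the same in 265, the reverse in 4 and too close to call in 75; the count takes in this pair too. If a further pair of this class is in question, the estimate of the gap in free energy is the gap in electronic energy, to within 1.9 kcal/mol in eight cases of ten; the barriers themselves move at least twice as far: 13.3 kcal/mol in the median against 0.6 kcal/mol; what is counted is what the change of the kind of energy does to a pair's gap, not the error of the harmonic treatment. For this pair the gap's move is 1.4 kcal/mol: within the 1.9 kcal/mol that covers eight cases of ten; the pair's order holds: the trifluoromethyl member has the lower barrier in electronic energy and in free energy.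

How often such an estimate holds was counted on some computed cases of the class; for further cases it may hold less often.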